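Bonds to account for in `Brc1ccc([C:8]#[CH:6])cc1.C[B:5](C)[Cl:7]>>C[B:5](C)/[CH:6]=[C:8](/c1ccc(Br)cc1)[Cl:7]`: C6-B5 and C8-Cl7 form, B5-Cl7 breaks. The step drawn here, read from left to right, is a haloboration of an alkyne, boron and the halogen adding to one side over four centres.

One molecule is `[CH:6]#[C:8]c1ccc(Br)cc1`, a terminal alkyne: C6 is the end carbon and carries a hydrogen, while C8 is the inner carbon and is bonded directly to a benzene ring, with bromine para to the alkyne. The other is `C[B:5](C)[Cl:7]`, chlorodimethylborane: B5 carries two methyl groups and Cl7, three substituents in all. B5 and Cl7 are the pair that gets parted across the alkyne, boron going to the terminal carbon C6 and chlorine going to the ring-bearing carbon C8. C6-C8 is drawn triple in the alkyne and double in the product. What is new in `C[B:5](C)/[CH:6]=[C:8](\[Cl:7])c1ccc(Br)cc1`: C6 bears hydrogen and the dimethylboryl group, C8 bears Cl7 and the ring, and boron and chlorine stand on the same side of the double bond.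

Geometries from B3LYP-D3(BJ)/def2-SVP; on them electronic energies in the gas phase, barriers from the separated molecules. At M06-2X/def2-TZVP this step's barrier is 19.2 kcal/mol, at ωB97M-V/def2-TZVP 15.6 kcal/mol: a move by -3.6 kcal/mol. The moves of 87 steps computed alike in its class have the median -2.5 kcal/mol; eight of ten moves range from -3.2 kcal/mol to -1.9 kcal/mol: this step lies under the lower end of that span. Take the barrier at M06-2X/def2-TZVP of a next step computed alike and add the median of its class; the barrier at ωB97M-V/def2-TZVP should lie within 0.7 kcal/mol of that: in eight of ten cases or more a counted step stayed within the allowance. This step's own barriers, 19.2 kcal/mol at M06-2X/def2-TZVP and 15.6 kcal/mol at ωB97M-V/def2-TZVP, differ by 3.6 kcal/mol; adding the median gives 16.7 kcal/mol and leaves 1.1 kcal/mol: outside the allowance. The 87 steps counted include this step.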